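The bonds to be made in `O=C1CC[N+:3](=[CH2:2])[N-:8]1.C/[N:1]=[CH:5]/CC(F)(F)F>>C[N:1]1[N:8]2C(=O)CC[N:3]2[CH2:2][C@H:5]1CC(F)(F)F` are C2-C5 and N8-N1. No bond is drawn as breaking. C2-N3 drops to a single bond, and C5-N1 drops to a single bond. The step drawn here, read from left to right, is a 1,3-dipolar cycloaddition of an azomethine imine to an imine. This way round is one of two ways in which these two partners could add; calculation alone does not settle which way such partners take in an experiment.

Who brings which atoms? Partner A is `[CH2:2]=[N+:3]1CCC(=O)[N-:8]1`, which bears C2, N3 and N8, and partner B is `C/[N:1]=[CH:5]/CC(F)(F)F`, which bears N1 and C5. In partner A, C2 is a methylene end on N3, which carries the formal positive charge. N8 carries the formal negative charge and stands in a ring of five atoms, bonded to N3 and to the carbonyl carbon. In partner B, N1 carries a methyl group, and C5 carries one hydrogen and a methylene link to the trifluoromethyl group. Do the carbon end and the nitrogen end of the new ring close at the same pace?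

How long are the new bonds at the saddle point? The optimised structure, with a single imaginary frequency of 482i cm-1, has C2-C5 at 1.95 Å and N8-N1 at 2.22 Å at the transition state. There the reacting atoms form a ring of five atoms, and the approach is exo. Against these lengths stand C2-C5 measuring 1.55 Å at the product end of the path and N8-N1 measuring 1.38 Å.

Which of the two new bonds has come further? The charges are IAO charges and the bond orders are of Wiberg's kind, in the IAO basis, at B3LYP-D3(BJ)/def2-SVP. C2-C5 is further along than N8-N1 at the transition state. The structure has a bond order of 0.54 for C2-C5 at the transition state and a bond order of 0.30 for N8-N1. The two double bonds of the drawing stand at a bond order of 1.25 for C2-N3 and a bond order of 1.43 for C5-N1.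

Where between reactant and product does this structure lie? The saddle point is central, and on average the two forming bonds stand at 42% of their change in bond order at the transition state.

Do the frontier orbitals single out one direction of electron flow? The gap from the HOMO of partner A to the LUMO of partner B at B3LYP-D3(BJ)/def2-SVP, 5.7 eV, and the gap from the HOMO of partner B to the LUMO of partner A at B3LYP-D3(BJ)/def2-SVP, 5.5 eV, are about the same. And which partner gives electrons at the saddle point? Partner A has given up 0.12 e of charge at the transition state, and partner B has taken up 0.12 e of charge at the transition state.

Now the energies. What follows is electronic energy at ωB97M-V/def2-TZVP on geometries from B3LYP-D3(BJ)/def2-SVP in the gas phase, with each barrier counted from the separated molecules, wherever nothing else is named. How high is the barrier? The calculation gives an 18.2 kcal/mol barrier above the separated molecules, in electronic energy at ωB97M-V/def2-TZVP//B3LYP-D3(BJ)/def2-SVP in the gas phase.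

What does it cost to bend each partner into shape? The electronic distortion energy of partner A at B3LYP-D3(BJ)/def2-SVP in the gas phase, 18.3 kcal/mol, and that of partner B, 19.0 kcal/mol, are about the same. Bringing in the attraction between them, the 18.3 kcal/mol of electronic energy to distort partner A, the 19.0 kcal/mol of electronic energy to distort partner B and the electronic interaction energy of -26.1 kcal/mol between them add up to the barrier of 11.2 kcal/mol in electronic energy above the separated molecules at B3LYP-D3(BJ)/def2-SVP in the gas phase.

And where does the step end? The path closes at a -19.5 kcal/mol reaction energy between the separate, relaxed molecules of the two sides, in electronic energy at ωB97M-V/def2-TZVP//B3LYP-D3(BJ)/def2-SVP in the gas phase.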